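Bonds to make and break, as drawn in `C([CH:2]=[CH2:1])N(C(c1cnc(O)cc1)=O)c1c(c(Cl)cc(Cl)[c:8]1)OCc1ccccc1C#N>>c1c(C(N2C[CH:2][CH2:1][c:8]3c2c(OCc2ccccc2C#N)c(cc3Cl)Cl)=O)cnc(c1)O`: C1-C8 forms, nothing breaks outright, and C1-C2 turns into a single bond. What happens here is a closure of a six-membered ring by an aryl radical at an allyl group.

What sits on the reacting atoms? C8 is the ring carbon with the open valence. One of its ring neighbours carries a chlorine, the other carries the nitrogen. That nitrogen holds the allyl group and the carbonyl group of the hydroxylated pyridine. The next ring carbon along carries the oxygen of the cyanobenzyl ether. In the allyl group, C2 bears one hydrogen and the methylene group tied to the nitrogen, and C1 is the terminal methylene. In the product, C1 is a ring methylene and C2 bears the unpaired electron.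

Two questions for the transition state: how close are C1 and C8, and how far has C1-C2 stretched? The computation yields C1-C8 at 2.40 Å at the saddle, beside C1-C2 at 1.34 Å at the saddle point. Compare a C1-C2 distance of 1.32 Å at the reactant end of the path. The new ring then shows C1-C8 of length 1.51 Å at the path's end, with a C1-C2 distance of 1.49 Å at the path's end.

Now the energies. For these, numbers mean gas-phase free energy (298 K, 1 atm, Grimme's treatment of low modes), measured from the minimum on the reactant side. Both geometries and energies were obtained with OrbMol v2, a neural network potential.

How high is the climb to that geometry? The step has a barrier that comes to 2.4 kcal/mol. And where does the step end? Here we have a reaction energy that comes to -41.4 kcal/mol between the minima at either end. The barrier rests on one starting conformer. The potential was built to copy ωB97M-V with def2-TZVPD.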